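`C=[C:5](C)[NH:6][C:1](=O)[N:7](C)O`

How does this substituted urea come apart in a single step, and how high is the barrier?

The bonds change in a ring of four reacting atoms at the saddle point: C1, N6, C5 and N7. The step as drawn is `C=[C:5](C)[NH:6][C:1](=O)[N:7](C)O>>C=[C:5](C)[N:7](C)O.O=[C:1]=[NH:6]`. The steps of one class all share one pattern of changing bonds between the same elements; in this step a carbon-nitrogen bond forms, two carbon-nitrogen bonds break and a carbon-nitrogen single bond becomes a double bond; the members are steps that start from one molecule, taken from a public data set and computed anew. The sorting looks at the changing bonds and at which of them share an atom, at nothing beyond in the molecule; the members hold up to 10 non-hydrogen atoms.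

Take the reactant first. It is a urea: C1 is the carbonyl carbon and carries two nitrogens. N6 bears one hydrogen and a propenyl group, attached through C5, the middle carbon of that group, which also bears a methyl group and a methylene end joined by a double bond. N7 bears a methyl group and a hydroxyl group. The bond N7-C1 breaks, the bond N6-C5 breaks, and the new bond N7-C5 forms. In the same step N6-C1 rises to a double bond. Two molecules result. One is isocyanic acid, in which C1 bears its oxygen and N6 by double bonds and N6 bears its hydrogen. The other is a hydroxylamine whose nitrogen N7 now bears C5 in place of C1.

Both barriers count from the minimum at the reactant end of the path, at B3LYP-D3(BJ)/def2-SVP in the gas phase, with geometries and harmonic frequencies of that level; in this class one molecule passes through the saddle point. Vibrations keep half a quantum each even at absolute zero: the zero-point energy; its change on the way to the saddle point goes into the barrier. With zero-point energy the barrier of this step reads 56.1 kcal/mol, in electronic energy 57.8 kcal/mol: they differ by the correction, -1.7 kcal/mol. Among 156 steps of this class the correction runs from -3.6 kcal/mol to -1.6 kcal/mol in four cases of five, with -2.5 kcal/mol as its median; the step told here lies inside that range. With only the electronic barrier of a further step in hand: take off 2.5 kcal/mol, keep 1.1 kcal/mol as margin; at least four of five counted steps lay inside. On this step the rule predicts 55.3 kcal/mol, the calculation finds 56.1 kcal/mol, 0.8 kcal/mol away, inside the margin.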